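The bonds to be made and broken all lie between the labelled atoms of one reaction: `C[C:9](=O)[C:6](C)(C)/[C:7](C)=[CH:4]/O>>C[C:9](=O)[C@:7]1(C)[C@@H:4](O)[C:6]1(C)C`. A class means here the same pattern of bonds that form, break or change their order, between the same elements; its members are steps of two public data sets, computed anew. Two bonds have to be made, C6-C4 and C9-C7, and one has to be broken, C6-C9. In the same step C7-C4 drops to a single bond. Reading the starting molecule along its chain, C9 is the carbonyl carbon of an acetyl group: it holds its oxygen, its methyl group and C6. C6 is a quaternary carbon, with two methyl groups beside its bonds to C9 and C7. C7 is an alkene carbon with one methyl group, bonded to C6 and double-bonded to C4. C4, the other alkene carbon, carries one hydrogen and a hydroxyl group. A synthetic chemist sees an enol at one end of the chain and a methyl ketone at the other, with the fully substituted C6 between them. The reacting atoms are C4, C6, C7 and C9, all of them carbon, and at the saddle point they form a ring of four atoms. The product is an isomer of the starting molecule, and neither structure carries a formal charge. No hydrogen changes its place, and each oxygen stays on the carbon that held it. What is new in the product is a three-membered carbon ring made of C4, C6 and C7. On that ring C7 now bears the acetyl group and a methyl group, C4 bears a hydrogen and the hydroxyl group, and C6 bears two methyl groups. Both barriers are electronic energies in the gas phase, counted from the minimum at the reactant end of the path, on geometries from B3LYP-D3(BJ)/def2-SVP. 74.0 kcal/mol at B3LYP/def2-SVP, 74.2 kcal/mol at B3LYP-D3(BJ)/def2-SVP: this step's barrier moves by +0.2 kcal/mol between the two. In its class, 256 steps computed alike, the same change comes to -0.5 kcal/mol in the median and to between -1.8 kcal/mol and +0.2 kcal/mol in eight of ten: this step lies at the upper edge of that span. The class's median move, -0.5 kcal/mol, is small: what counts on a next step of this class computed alike is the allowance: the barrier at B3LYP/def2-SVP with the median added came within 1.3 kcal/mol of the barrier at B3LYP-D3(BJ)/def2-SVP in eight of ten or more of these steps. This step's own sum, 73.5 kcal/mol, misses its barrier at B3LYP-D3(BJ)/def2-SVP by 0.7 kcal/mol: within the allowance; with nothing added the two barriers lie 0.2 kcal/mol apart; this step is one of the 256 steps counted.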